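`CC/[CH:6]=[CH:2]/[CH:7]=[CH2:3].FC[CH:1]=[O:5]`

The question is what "the barrier" of this one saddle point means, when several numbers for it are all correct. A ring of six atoms, C6, C2, C7, C3, O5 and C1, carries the bond changes in the step `CC/[CH:6]=[CH:2]/[CH:7]=[CH2:3].FC[CH:1]=[O:5]>>CC[C@@H:6]1[CH:2]=[CH:7][CH2:3][O:5][C@H:1]1CF`. As drawn, from left to right, this step is a hetero-Diels-Alder reaction of a diene with a heterodienophile. C6-C1 forms and C3-O5 closes the ring. C2-C7 rises to a double bond. C6-C2 drops to a single bond, C7-C3 drops to a single bond and C1-O5 drops to a single bond.

From where is the barrier counted, how does it read at each level of theory, and what does a continuum solvent do to it? For the energies below, unless the sentence names something else, read every energy as electronic energy at ωB97M-V/def2-TZVP on geometries from B3LYP-D3(BJ)/def2-SVP in the gas phase and every barrier as measured from the separated molecules. The transition state computed for this step is the exo one; the endo one lies lower in energy. The calculation gives the step a 26.0 kcal/mol barrier in electronic energy above the separated molecules at ωB97M-V/def2-TZVP//B3LYP-D3(BJ)/def2-SVP in the gas phase.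

Once the two partners have met, the step has a 28.5 kcal/mol barrier in electronic energy above the complex of the two partners at ωB97M-V/def2-TZVP//B3LYP-D3(BJ)/def2-SVP in the gas phase. How far apart do the two zeros lie at the level of the geometries themselves? Counted from the complex of the two partners the barrier in electronic energy at B3LYP-D3(BJ)/def2-SVP in the gas phase is 4.1 kcal/mol higher than counted from the separated molecules. One caution: in a basis of this size each partner borrows the other's basis functions once the two are close, which lowers the complex and the transition state by a few kcal/mol against the separated molecules (basis-set superposition).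

The level of theory comes next, with the structures held fixed. Level after level on the same structures (the saddle point and the minima on both sides, from B3LYP-D3(BJ)/def2-SVP), the barrier in electronic energy above the separated molecules in the gas phase reads 19.1 kcal/mol at B3LYP-D3(BJ)/def2-SVP, 24.2 kcal/mol at M06-2X/6-311+G(d,p), 17.8 kcal/mol at PBE0-D3(BJ)/def2-SVP, 26.0 kcal/mol at ωB97X-D/6-311+G(d,p) and 26.0 kcal/mol at ωB97M-V/def2-TZVP. Taking the level of the geometries as the reference, from B3LYP-D3(BJ)/def2-SVP to M06-2X/6-311+G(d,p)//B3LYP-D3(BJ)/def2-SVP the barrier, counted from the separated molecules, rises by 5.1 kcal/mol; both barriers are in electronic energy in the gas phase. Set against that same reference, from B3LYP-D3(BJ)/def2-SVP to PBE0-D3(BJ)/def2-SVP//B3LYP-D3(BJ)/def2-SVP the barrier, counted from the separated molecules, falls by 1.3 kcal/mol; both barriers are in electronic energy in the gas phase. The third comparison completes the set: from B3LYP-D3(BJ)/def2-SVP to ωB97X-D/6-311+G(d,p)//B3LYP-D3(BJ)/def2-SVP the barrier, counted from the separated molecules, rises by 6.9 kcal/mol; both barriers are in electronic energy in the gas phase.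

Solvent comes last, through four continuum treatments. Going from the gas phase to a conductor-like polarizable continuum model of acetonitrile at B3LYP-D3(BJ)/def2-SVP, in electronic energy, raises the barrier, counted from the separated molecules, by 1.3 kcal/mol. With the other model of the same solvent, going from the gas phase to the SMD (solvation model based on density) continuum model of acetonitrile at B3LYP-D3(BJ)/def2-SVP, in electronic energy, raises the barrier, counted from the separated molecules, by 1.5 kcal/mol. Turning to the second solvent, going from the gas phase to a conductor-like polarizable continuum model of toluene at B3LYP-D3(BJ)/def2-SVP, in electronic energy, moves the barrier, counted from the separated molecules, by 0.8 kcal/mol: the two values count as about the same. Last of the four, going from the gas phase to the SMD (solvation model based on density) continuum model of toluene at B3LYP-D3(BJ)/def2-SVP, in electronic energy, raises the barrier, counted from the separated molecules, by 1.2 kcal/mol.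

Where does the step lead? The step has a reaction energy of -23.1 kcal/mol in electronic energy between the minima at the two ends of the path at B3LYP-D3(BJ)/def2-SVP in the gas phase. The step shows a reaction energy of -24.5 kcal/mol in electronic energy between the minima at the two ends of the path at ωB97M-V/def2-TZVP//B3LYP-D3(BJ)/def2-SVP in the gas phase.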